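Student: How close can somebody come to this transition state with nothing but the drawn structures to go on?

Tutor: Start with what the forecaster could see, and what stayed hidden. The forecaster could see the two molecules, the bonds that change, the level and the medium; it could see no number of the calculation, neither a length nor an energy. Here is the step as drawn, for you to read along: `C[c:2]1[n:10][cH:4][cH:11][n:5][n:1]1.O=[N+]([O-])/[CH:7]=[CH:3]/C1CC1>>C[C@@:2]12[N:10]=[CH:4][C@@H:11]([N:5]=[N:1]1)[C@@H:3](C1CC1)[C@@H:7]2[N+](=O)[O-]`.

The step drawn here, read from left to right, is a Diels-Alder reaction of an azine with an alkene.

Partner A is `C[c:2]1[n:10][cH:4][cH:11][n:5][n:1]1`, which bears N1, C2, C4, N5, N10 and C11, and partner B is `O=[N+]([O-])/[CH:7]=[CH:3]/C1CC1`, which bears C3 and C7. Going round the six-membered ring of partner A from C2, one meets N10, C4, C11, N5 and N1. C2 carries the methyl group. In partner B, C7 carries the nitro group, C3 carries the cyclopropyl group, and a double bond joins the two. The new bonds are C2-C7 and C11-C3. The drawn product is a bridged bicycle in which N1-N5 and N10-C4 are double bonds.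

From these drawings the forecaster reasoned toward a barrier. The forecaster judged both partners to be electron-poor. It reasoned that the frontier orbitals would match poorly in either direction. The forecaster guessed its barrier from that mismatch.

It reasoned next about the two lengths. It mistook C3 for the nucleophilic end of the alkene, though the nitro group makes C3 the electrophilic end, and it reasoned that the cyclopropyl group would support positive character there. By the same mistake, the forecaster thought of C7, rather than C3, as the electrophilic carbon of the alkene. It judged C11 to be comparatively electron-poor. On that mistaken view of the alkene, the C11-C3 contact should pair an electrophilic ring carbon with a nucleophilic alkene end, and the forecaster expected that bond to be the shorter of the two. It expected C2-C7 to stay long with the methyl group at one end and the nitro group at the other. The forecaster judged that the transition state would be central.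

Now to the calculation, geometry first. The path has a single stage, and its saddle point carries a single imaginary frequency of 537i cm-1. The optimised structure has C2-C7 at 2.18 Å at the transition state. The forecast of 2.45 Å for C2-C7 is 0.27 Å longer than the calculated value. On the product side the path arrives at C2-C7 at 1.57 Å at the product end of the path.

At the other new bond the saddle point has C11-C3 at 2.02 Å at the transition state. The forecast of 2.15 Å for C11-C3 is 0.13 Å longer than the calculated value and counts as a hit. The path carries this bond on to C11-C3 at 1.56 Å at the product end of the path. Set side by side at the saddle point, C2-C7 at the transition state, 2.18 Å, is longer than C11-C3, 2.02 Å. In the motion across the saddle point, C2-C7 makes up 32% of the stretching of the two forming bonds in the imaginary mode, and C11-C3 makes up 68% of the stretching of the two forming bonds in the imaginary mode.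

Lengths are one measure, and bond orders are the other: by bond order is meant the Wiberg bond order in the IAO basis, by charge the IAO charge, at B3LYP-D3(BJ)/def2-SVP. For the new bonds, the bond order of C11-C3 at the transition state, 0.47, is larger than that of C2-C7, 0.38. Within the ring of partner A stand a bond order of 1.68 for N1-N5 at the transition state and a bond order of 1.63 for N10-C4. Elsewhere in that ring stand a bond order of 1.16 for C2-N1, a bond order of 1.17 for N5-C11 and a bond order of 1.23 for C2-N10. The alkene link of partner B shows a bond order of 1.33 for C7-C3. How far have the new bonds come? C2-C7 has made 41% of its change in bond order, and C11-C3 has made 50% of its change in bond order. The two forming bonds have made 45% of their change in bond order on average. The blind forecast that the transition state would be central holds: this is a central transition state.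

Energies remain, and they need a convention. The level is ωB97M-V/def2-TZVP//B3LYP-D3(BJ)/def2-SVP in the gas phase and the energies are given in electronic energy, unless something else is named; a barrier is counted from the complex of the two partners. Turning to the orbitals of the two partners, the gap from the HOMO of partner A to the LUMO of partner B at B3LYP-D3(BJ)/def2-SVP, 4.1 eV, is smaller than the gap from the HOMO of partner B to the LUMO of partner A at B3LYP-D3(BJ)/def2-SVP, 5.5 eV. Bending the partners into their saddle-point shapes has a price: the electronic distortion energy of partner A at B3LYP-D3(BJ)/def2-SVP in the gas phase, 25.7 kcal/mol, is larger than that of partner B, 17.2 kcal/mol. Against that price stands an electronic interaction energy of -26.0 kcal/mol between the two distorted partners at the transition state at B3LYP-D3(BJ)/def2-SVP in the gas phase. For the step as a whole, the calculation has a reaction energy in electronic energy between the minima at the two ends of the path at ωB97M-V/def2-TZVP//B3LYP-D3(BJ)/def2-SVP in the gas phase that comes to -8.2 kcal/mol. The climb itself comes to a 27.5 kcal/mol barrier in electronic energy above the complex of the two partners at ωB97M-V/def2-TZVP//B3LYP-D3(BJ)/def2-SVP in the gas phase. The blind forecast of 28.0 kcal/mol for the barrier in electronic energy above the complex of the two partners at ωB97M-V/def2-TZVP//B3LYP-D3(BJ)/def2-SVP in the gas phase lies 0.5 kcal/mol over the calculated value and counts as a hit.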